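`C[C:2]#[N+:8][CH2-:9].CCOC(=O)[CH:4]=[C:5](C)C>>CCOC(=O)[C@@H:4]1[CH2:9][N:8]=[C:2](C)[C:5]1(C)C`

`C[C:2]#[N+:8][CH2-:9].C[C:5](C)=[CH:4]C1OCCO1>>C[C:2]1=[N:8][CH2:9][C@H:4](C2OCCO2)[C:5]1(C)C`

The two reactions drawn here belong to one class: read from left to right, each is a 1,3-dipolar cycloaddition of a nitrile ylide to an alkene.

The single change between the two drawings is the group on C4: the ethoxycarbonyl member carries an ethyl ester there, and the 1,3-dioxolan-2-yl member a five-membered ring with two oxygen atoms, joined to C4 through the carbon that lies between those oxygens. C4 is itself a reacting atom, one that gains a bond, so the changed group sits directly on the reacting framework. Everything else in the drawings is common to both members. The nitrile ylide is a three-atom chain of C2, N8 and C9; C2 bears a methyl group, N8 a formal positive charge and C9 a formal negative charge. The alkene has its double bond between C4 and C5, with one hydrogen and the changed group on C4 and two methyl groups on C5. Two bonds form, C2-C5 and C9-C4, and none is drawn as breaking. C5-C4 drops to a single bond, and C2-N8 from a triple to a double bond. Each product is a five-membered cyclic imine. In that ring, C5 keeps both methyl groups, C2 its one methyl group, and C4 its hydrogen and the changed group.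

No lower barrier is named where the two lie within 1.0 kcal/mol; the zero of both barriers is the separated molecules; the energies at both levels rest on the geometries optimised at B3LYP-D3(BJ)/def2-SVP; the barriers are given in electronic energy, in the gas phase.

At M06-2X/def2-TZVP one finds a barrier of 3.1 kcal/mol for the ethoxycarbonyl member and of 7.1 kcal/mol for the 1,3-dioxolan-2-yl member; between the two lies a gap of 4.0 kcal/mol, the ethoxycarbonyl member being the lower.

The ethoxycarbonyl member's barrier stands at 3.0 kcal/mol and the 1,3-dioxolan-2-yl member's at 6.6 kcal/mol at ωB97M-V/def2-TZVP: the two lie 3.6 kcal/mol apart, and the ethoxycarbonyl member has the lower barrier.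

The ethoxycarbonyl member's barrier moves by -0.1 kcal/mol from M06-2X/def2-TZVP to ωB97M-V/def2-TZVP, the 1,3-dioxolan-2-yl member's by -0.5 kcal/mol: the gap (the 1,3-dioxolan-2-yl member's barrier less the ethoxycarbonyl member's) goes from +4.0 kcal/mol to +3.6 kcal/mol and so moves by 0.4 kcal/mol.

Over 177 counted pairs, made of 187 reactions of this class, a single barrier moves by a median of 0.2 kcal/mol, the gap of a pair by a median of 0.2 kcal/mol, signs left aside; eight of ten gaps stay within 0.4 kcal/mol; the order that is called at M06-2X/def2-TZVP, in 133 pairs, stands at ωB97M-V/def2-TZVP in 129, is turned round in none and is too close to call in 4; this pair is one of those counted.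

For a further pair of this class, the gap at M06-2X/def2-TZVP stands for the gap at ωB97M-V/def2-TZVP, give or take 0.4 kcal/mol in eight cases of ten; the barriers themselves move no further in this class: 0.2 kcal/mol in the median against 0.2 kcal/mol; none of these numbers says how accurate either level is.

Worked on this pair: a move of 0.4 kcal/mol, within the allowance of 0.4 kcal/mol; and the order stands: the lower barrier is the ethoxycarbonyl member's at M06-2X/def2-TZVP and at ωB97M-V/def2-TZVP.

How often such an estimate holds was counted on some computed cases of the class; for further cases it may hold less often.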